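Which bonds have to be made and broken, and between which labelled atoms, in `[CH:2]#[N+:1][NH-:7].O=C1C=CC(=O)N1C[CH:4]=[CH2:5]>>O=C1C=CC(=O)N1C[C@H:4]1[NH:7][N:1]=[CH:2][CH2:5]1`?

As drawn, from left to right, this step is a 1,3-dipolar cycloaddition of a nitrile imine to an alkene.

Two bonds form. C2-C5 joins the carbon end of the dipole to the methylene end of the alkene, and N7-C4 joins the nitrogen end of the dipole to the alkene carbon that bears the substituent. C2-N1 drops to a double bond, and C5-C4 drops to a single bond. No bond breaks as drawn.

What are the two molecules on the left? `[CH:2]#[N+:1][NH-:7]` is the parent nitrile imine, a chain of three heavy atoms. C2 carries one hydrogen and is triply bonded to N1, which bears the formal positive charge. N7 bears the formal negative charge and one hydrogen. `[CH2:5]=[CH:4]CN1C(=O)C=CC1=O` is a maleimide with an allyl group on its ring nitrogen. C5 is the terminal methylene of that allyl group. C4 carries one hydrogen and the methylene link to the imide nitrogen.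

What stands on the right? `O=C1C=CC(=O)N1C[C@@H:4]1[CH2:5][CH:2]=[N:1][NH:7]1` is a single molecule, and N1 and N7 carry no formal charge in it. Its new five-membered ring is a pyrazoline. C4 is a stereocentre in this product, drawn with one configuration.

For both reaction energies the reactant side's energy is taken off the product side's: a difference between the separate, relaxed molecules of the two sides; the class is one in which two molecules become one; the level is B3LYP-D3(BJ)/def2-SVP in the gas phase, for geometries and harmonic frequencies too. This step has an electronic reaction energy of -68.3 kcal/mol; with zero-point energy it stands at -61.7 kcal/mol: a correction of +6.6 kcal/mol. Every vibration keeps some energy even at absolute zero, its zero-point energy; two molecules end as one, so free motion has turned into further vibrations, and the product side holds more zero-point energy. Whatever the class, over 22,029 computed steps in which two molecules become one, the largest with 28 non-hydrogen atoms, the median correction is +4.5 kcal/mol, four in five from +3.4 kcal/mol to +5.6 kcal/mol; for a similar step of a class not counted here: add 4.5 kcal/mol to its electronic reaction energy; margin 1.1 kcal/mol. That margin comes from the classes counted, most of them cycloadditions, and holds less often outside them. In this class by itself 324 steps are counted: a median correction of +5.7 kcal/mol, with four in five from +4.5 kcal/mol to +6.3 kcal/mol; this step lies over that range. With the class known, add 5.7 kcal/mol to a further step's electronic reaction energy to get the one with zero-point energy, with a margin of 1.2 kcal/mol, as far as that range reaches from the median; both margins are on the correction between the two kinds of energy, neither on the level's own error. On this step, by the count of molecules alone, -68.3 kcal/mol plus 4.5 kcal/mol gives -63.8 kcal/mol, 2.1 kcal/mol from the computed -61.7 kcal/mol: outside the count's margin of 1.1 kcal/mol. Worked with the class's median, -68.3 kcal/mol plus 5.7 kcal/mol comes to -62.6 kcal/mol, 0.9 kcal/mol from the computed -61.7 kcal/mol, inside the class's margin of 1.2 kcal/mol; on this step the class's rule is the closer of the two; since the class's margin is the longer side of the class's range, a step beyond the end nearer the median can still lie inside that margin.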